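In `o1c2c(cc(C)cc2)c(c(c1)/C=N/c1c[cH:11][c:8](C)[cH:1][c:3]1[O:9][CH2:4][CH:10]=[CH2:5])=O>>Cc1ccc2occ(/C=N/C3=C[CH:11]=[C:8]([C@H:1]([C:3]3=[O:9])[CH2:5][CH:10]=[CH2:4])C)c(c2c1)=O`, the bonds to be made and broken are C5-C1, which forms, and C4-O9, which breaks. Read left to right, the step is the Claisen rearrangement of an allyl aryl ether. In the reactant, O9 joins the ring carbon C3 to the allyl chain C4, C10, C5, and C5 is its terminal methylene. C1 is a ring carbon bearing one hydrogen; it lies between C3 and C8, and C8 carries a methyl group. On the other side of C3, the neighbouring ring carbon bears the imine nitrogen. In the product, C1 holds its hydrogen and the allyl chain, and O9 is a carbonyl oxygen on C3. Other bonds change as well. As drawn in the product, C10-C4 turns into a double bond and C5-C10 becomes single. O9-C3 and C8-C11 each rise to a double bond, while C3-C1 and C1-C8 each drop to a single bond.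

How long are C5-C1 and C4-O9 at the saddle, and what are the bond orders there? How high does the barrier lie, and where does the step end?

The saddle point shows C5-C1 of length 2.12 Å and C4-O9 at 2.01 Å in the transition structure. Beside these stand C4-O9 at 1.43 Å at the start of the path and C5-C1 at 1.56 Å at the product end of the path. Wiberg bond orders were computed with GFN2-xTB. The saddle point has C5-C1 with a bond order of 0.37 in the transition state and C4-O9 with a bond order of 0.35. Within the allyl chain it has C10-C4 with a bond order of 1.47 and C5-C10 with a bond order of 1.45. Next to O9 the structure shows O9-C3 with a bond order of 1.42 and C3-C1 with a bond order of 1.20. Around C8 the ring has C1-C8 with a bond order of 1.23 and C8-C11 with a bond order of 1.54.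

Now the energies. The zero is the starting minimum, with gas-phase electronic energy, save where noted. The neural network potential OrbMol v2 supplied both energies and geometries. The transition state stands at a barrier of 35.6 kcal/mol. For the step as a whole, the calculation gives a 6.9 kcal/mol reaction energy, from start to end of the path. The path was traced from one initial conformer. The potential imitates ωB97M-V with def2-TZVPD. To agree with DFT on like steps, the energy of the saddle point was lowered by three tenths of a kcal/mol.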